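`COC(=O)[CH:5]=[N+:9]=[N-:4].C1[CH:6]=[CH:8]1`

The bonds to make are C5-C6 and N4-C8, in the reaction `COC(=O)[CH:5]=[N+:9]=[N-:4].C1[CH:6]=[CH:8]1>>COC(=O)[C@@H:5]1[N:9]=[N:4][C@@H:8]2C[C@H:6]12`. No bond breaks as drawn. C5-N9 drops to a single bond, and C6-C8 drops to a single bond. N9-N4 is drawn as a double bond on both sides of the arrow.

What does each partner bring? The left-hand partner is a diazo compound. C5 carries one hydrogen and the ester group and is doubly bonded to N9, which bears the formal positive charge. N4, at the end of the chain, bears the formal negative charge. The chain C5, N9, N4 therefore offers two ends for new bonds. The other partner is a three-membered ring: C6 and C8 are its doubly bonded carbons, and the third ring atom is a methylene carbon.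

Which end meets which carbon? C5 bonds to C6, and N4 bonds to C8. Each of C6 and C8 carries one hydrogen and is joined to the methylene carbon, so the drawn ring offers the chain two carbons of the same kind.

What comes out? The product holds a new ring that runs from C5 through N9, N4, C8 and C6 back to C5. This ring shares C6-C8 with the three-membered ring, which stays in place with its methylene carbon. The formal charges on N9 and N4 are gone, and both nitrogens stand in the new ring. C5 now has four single bonds, to its hydrogen, the ester group, N9 and C6. The product is drawn with C5, C6 and C8 as stereocentres.

What shape does the saddle point have? The reacting atoms form a ring of five atoms there, and the ester's carbonyl group is s-trans to the reacting C5-N9 double bond in this transition state. How high is the barrier to it?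

No structure was relaxed in a solvent: each number there rests on single points at the gas-phase geometries and is set against the gas phase; energies are electronic, at B3LYP-D3(BJ)/def2-SVP, the barrier counted from the complex of the two partners; 0.5 kcal/mol or less counts as about the same.

The calculation finds a barrier of 13.4 kcal/mol in the gas phase for this step.

The conductor-like model raises the barrier by 0.3 kcal/mol in acetonitrile and raises it by 0.2 kcal/mol in toluene: both count as about the same as in the gas phase.

SMD raises the barrier by 0.2 kcal/mol in acetonitrile and raises it by 0.4 kcal/mol in toluene: both count as about the same as in the gas phase.

For each solvent the two continuum models, the conductor-like one and SMD, give barriers within 0.5 kcal/mol of each other.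

By charge is meant the IAO charge.

The labelled atoms are, as drawn, C5, N9 and N4 of the diazo chain and C6 and C8 of the three-membered ring; at them C5-C6 and N4-C8 form, C5-N9 drops to a single bond and C6-C8 drops to a single bond.

Signs aside, the labelled atoms bear 0.17 e less charge at the transition state than at the reactant end of the path.

In every 100 steps computed alike whose labelled atoms bear over 0.10 e less charge, signs aside, at the transition state, acetonitrile in the conductor-like model lowers the barrier in 31, raises it in 32 and leaves it about the same in 37: this step belongs to the 37 with about the same barrier; in SMD acetonitrile leaves this step's barrier about the same.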